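The 2-chlorophenyl member is drawn as `C[N+:7](C)([O-:4])[CH2:5][C:1]#[C:3]c1ccccc1Cl>>C[N:7](C)[O:4][C:3](c1ccccc1Cl)=[C:1]=[CH2:5]`, and the cyclopentyl member as `C[N+:7](C)([O-:4])[CH2:5][C:1]#[C:3]C1CCCC1>>C[N:7](C)[O:4][C:3](C1CCCC1)=[C:1]=[CH2:5]`.

The two reactions shown share their class: either one, taken from left to right as drawn, is a [2,3] shift of propargylamine N-oxides to O-allenyl hydroxylamines.

Both members share the same reacting chain of atoms. On the left-hand side of each reaction, N7 carries two methyl groups, O4 and C5, and bears a formal positive charge, while O4 bears a formal negative charge; C5 is a methylene carbon bound to C1, and C1 is joined to C3 by a triple bond. On the right-hand side, N7 and O4 carry no formal charge, and C5, C1 and C3 form an allene with the methylene carbon C5 at its end. The new bond on the right-hand side is C3-O4. The bond C5-N7 is gone. C3-C1, drawn triple on the left-hand side, is drawn double on the right-hand side, and C1-C5, drawn single on the left-hand side, is drawn double on the right-hand side.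

The group that is changed stands on C3 on both sides, directly on an atom whose bonds change. In the 2-chlorophenyl member it is a benzene ring bound through one ring carbon, with chlorine on the neighbouring ring carbon. In the cyclopentyl member it is a saturated five-membered carbon ring, also bound through one ring carbon.

The four numbers rest on the structures optimised in the gas phase; the four reaction energies are electronic energies, computed at B3LYP-D3(BJ)/def2-SVP; two reaction energies within 1.0 kcal/mol of each other are too close to call; otherwise the more negative one is named as the lower; for both members the reaction energy is taken between the reactant and the product, each at its lowest located minimum, right-hand side less left-hand side.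

The 2-chlorophenyl member has a reaction energy of -14.5 kcal/mol in the gas phase, the cyclopentyl member one of -19.8 kcal/mol; the difference comes to 5.3 kcal/mol, and the lower value belongs to the cyclopentyl member.

In a conductor-like polarizable continuum model of acetonitrile the reaction energy of the 2-chlorophenyl member is -7.5 kcal/mol and that of the cyclopentyl member -11.7 kcal/mol; the difference comes to 4.2 kcal/mol, and the lower value belongs to the cyclopentyl member.

On paper, the cyclopentyl member's reaction forwards and the 2-chlorophenyl member's backwards add up to an exchange, whose energy is the cyclopentyl member's reaction energy less the 2-chlorophenyl member's.

The step from the gas phase to the conductor-like model of acetonitrile changes the reaction energy of the 2-chlorophenyl member by +7.0 kcal/mol and that of the cyclopentyl member by +8.1 kcal/mol; the difference between the two changes by 1.1 kcal/mol, from -5.3 kcal/mol to -4.2 kcal/mol.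

Within the class (46 counted pairs from 36 reactions), the median shift of a reaction energy is 6.5 kcal/mol in size, the median change of a difference 0.4 kcal/mol; eight in ten differences change by 0.9 kcal/mol or less; 25 pairs can be ranked in the gas phase, and in the conductor-like model of acetonitrile the ranking is unchanged in 22, reversed in none and lost, as too close, in 3; this pair was itself counted for the class.

In the case of one more pair from this class, take the difference in the conductor-like model of acetonitrile to be its value in the gas phase: within 0.9 kcal/mol of that value eight times out of ten; in 22 of the 25 ranked pairs the lower member stays the same; single reaction energies are shifted at least twice as much, 6.5 kcal/mol against 0.4 kcal/mol in the median; whether the continuum model is right in itself, these counts do not say.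

Carried over unchanged, this pair's difference would be off by 1.1 kcal/mol, outside the 0.9 kcal/mol allowed; the ranking is the same both times: the cyclopentyl member lies lower in the gas phase and in the conductor-like model of acetonitrile.

How often such an estimate holds was counted on some computed cases of the class; for further cases it may hold less often.

With the geometries unchanged, a better level, ωB97M-V/def2-TZVP, gives gas-phase reaction energies of -9.6 kcal/mol for the 2-chlorophenyl member and -13.4 kcal/mol for the cyclopentyl member.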